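`CCC(=O)c1cccc(-[c:2]2[n:9][s:4][c:7](=O)[o:5]2)c1`

How high is the barrier of this step, and what should I allow for on a next step of its kind?

Let us read the drawing patiently. C2 carries an aryl group and C7 carries a carbonyl oxygen in the reaction as drawn: `CCC(=O)c1cccc(-[c:2]2[n:9][s:4][c:7](=O)[o:5]2)c1>>CCC(=O)c1cccc([C:2]#[N+:9][S-:4])c1.O=[C:7]=[O:5]`. As drawn, from left to right, this step is a loss of carbon dioxide from a 1,3,4-oxathiazol-2-one to a nitrile sulfide.

Take the reactant apart. Its heterocycle is a five-membered ring. The ring runs through C2, N9, S4, C7 and O5, and O5 closes it on C2. Besides its two ring neighbours, N9 and O5, C2 bears the benzene ring as its one substituent. Besides its two ring neighbours, S4 and O5, C7 bears the carbonyl oxygen, which has no label and stays on C7 throughout. N9 and S4 carry no further group. On the benzene ring a propanoyl group, an ethyl ketone, stands meta to the carbon that holds C2. The ketone is bonded to none of the reacting atoms and stays as drawn on both sides.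

Two bonds break: C2-O5 and S4-C7. With both gone, the ring is open and two molecules stand apart. The nitrogen and the sulfur stay bonded to each other. In the nitrile sulfide, C2 keeps the aryl group and is drawn with a triple bond to N9, which has a formal positive charge, and the terminal S4 has a formal negative charge. In the carbon dioxide, C7 is drawn with two double bonds, one of them to O5 and the other to the oxygen it bore as a carbonyl group.

Both barriers are electronic energies in the gas phase, counted from the reactant at its lowest located minimum, on geometries from B3LYP-D3(BJ)/def2-SVP. The barrier of this step: 35.4 kcal/mol at B3LYP-D3(BJ)/def2-SVP; 34.2 kcal/mol at B3LYP-D3(BJ)/def2-TZVP; the move, -1.2 kcal/mol. Of its class 170 steps are computed alike: for them that move has a median of -0.6 kcal/mol, and eight of ten lie between -1.0 kcal/mol and -0.3 kcal/mol: this step lies under the lower end of that span. The barrier at B3LYP-D3(BJ)/def2-SVP with the class's median added came within 0.4 kcal/mol of the barrier at B3LYP-D3(BJ)/def2-TZVP in eight of ten or more of these steps: allow for as much on a next step of the class. On this step itself 35.4 kcal/mol with the median added gives 34.8 kcal/mol, 0.6 kcal/mol from the 34.2 kcal/mol at B3LYP-D3(BJ)/def2-TZVP: outside that allowance; with nothing added the two barriers lie 1.2 kcal/mol apart; this step is itself among the 170 steps counted. B3LYP-D3(BJ)/def2-TZVP puts this step's barrier too low: on the same geometries ωB97M-V/def2-TZVP gives 42.7 kcal/mol.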